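Both molecules of this step carry an amino group on a carbon that also has a double bond to a heteroatom, as the reaction shows: `[H]/N=[C:3](\C)[NH2:4].N[CH:6]=[O:9]>>[H]/N=[C:3](\C)[O:9][CH:6](N)[NH2:4]`. A class means here the same pattern of bonds that form, break or change their order, between the same elements; its members are steps of two public data sets, computed anew. One molecule, `[H]/N=[C:3](\C)[NH2:4]`, is acetamidine. Its C3 bears three groups: a methyl group, an imino group whose nitrogen has one hydrogen, and the amino nitrogen N4, which has two hydrogens. The other molecule, `N[CH:6]=[O:9]`, is formamide. Its C6 bears one hydrogen, an amino group and the carbonyl oxygen O9. All three species as drawn are neutral, and there are no formal charges on any atom. Four atoms take part in the bond changes: the carbons C3 and C6, the nitrogen N4 and the oxygen O9. N4-C6 forms and C3-N4 breaks, so N4 passes from the amidine carbon to the formamide carbon and keeps both its hydrogens. In the same step C3-O9 forms, and C6-O9 drops to a single bond. Two bonds form and one breaks, and no bond to hydrogen stands among those that change. The methyl group, the imino group and the amino group of formamide are bystanders in the drawn reaction: each stays on the carbon that bore it, and the double bond between C3 and the imino nitrogen stands on both sides. At the saddle point the reacting atoms C3, N4, C6 and O9 form a ring of four atoms. The product, `[H]/N=[C:3](\C)[O:9][CH:6](N)[NH2:4]`, has O9 as a bridge between C3 and C6: C3 now bears the methyl group, the imino group and O9, and C6 bears its hydrogen, two amino groups and O9. On geometries from B3LYP-D3(BJ)/def2-SVP throughout: electronic energies in the gas phase, with barriers from the separated molecules. Between M06-2X/def2-TZVP and ωB97M-V/def2-TZVP this step's barrier moves by -0.3 kcal/mol: from 53.1 kcal/mol to 52.8 kcal/mol. Eight of ten of the 121 steps of its class computed alike show a move between -2.4 kcal/mol and -0.1 kcal/mol, with a median of -1.0 kcal/mol: this step lies inside that span. Add the class's median to a barrier at M06-2X/def2-TZVP: in eight of ten or more of these steps the sum lay within 1.4 kcal/mol of the barrier at ωB97M-V/def2-TZVP; on a next step of the class allow for as much. For this step too the sum came within the allowance: 52.1 kcal/mol, 0.7 kcal/mol from its barrier at ωB97M-V/def2-TZVP; without the median added the miss is 0.3 kcal/mol; this step is itself among the 121 steps counted.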